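The forecaster could see two structures and the bonds that change between them. It could see no energy, no length and no charge from the calculation.

The reaction as drawn is `C[C:7](=[O:6])[C:9](c1ccccn1)=[C:2]=[O:4].C[C:3]#[C:1]C>>C[c:7]1[o:6][c:3](C)[c:1](C)[c:2](=[O:4])[c:9]1-c1ccccn1`. The step drawn here, read from left to right, is a [4+2] cycloaddition of an alpha-oxoketene with an alkyne to a 4H-pyran-4-one. Partner A is `C[C:7](=[O:6])[C:9](=[C:2]=[O:4])c1ccccn1`, which bears C2, O4, O6, C7 and C9, and partner B is `C[C:3]#[C:1]C`, which bears C1 and C3.

In partner A, C7 carries a methyl group and is doubly bonded to O6, C9 carries a pyridyl group and joins C7 to the ketene unit, and C2 is doubly bonded to O4. In partner B, C1 and C3 are joined by a triple bond and each carries a methyl group. Two bonds form, O6-C3 and C2-C1. The drawn product holds a six-membered ring with one oxygen in it.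

Which of the two new bonds should lead? The forecaster reasoned that the central ketene carbon C2 would be the most electrophilic site. It reasoned that the two methyl groups on partner B would make C1 and C3 nucleophilic. The forecaster concluded that C2-C1 would lead at the transition state. It judged O6 a weakly nucleophilic carbonyl oxygen, and it expected O6-C3 to lag and stay long, because C3 would have to bend out of linearity.

How high should the climb be? The forecaster weighed a reactive ketene against a sluggish internal alkyne with two methyl groups, and it settled on one figure for the barrier above the complex of the two partners.

How should the transition state look? The forecaster pictured one bond already short and the other long. It concluded that the transition state would be central on the path.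

The carbon-oxygen bond comes up now. The optimised structure has O6-C3 at 2.41 Å at the transition state. The forecast of 2.45 Å for O6-C3 is 0.04 Å longer than the calculated value and counts as a hit.

The carbon-carbon bond is the other length to settle. In that same structure the calculation has C2-C1 at 1.85 Å. The forecast of 2.05 Å for C2-C1 is 0.20 Å longer than the calculated value. The path ends with O6-C3 at 1.36 Å at the product end of the path and C2-C1 at 1.48 Å.

The bond orders are of Wiberg's kind, in the IAO basis and the charges are IAO charges, at B3LYP-D3(BJ)/def2-SVP. How far has each new bond come at the saddle point? For the two new bonds the computed values are a bond order of 0.09 for O6-C3 at the transition state and a bond order of 0.49 for C2-C1. As a share of the whole change, O6-C3 has made 8% of its change in bond order, and C2-C1 has made 45% of its change in bond order. The two forming bonds have made 27% of their change in bond order on average. The blind forecast that the transition state would be central does not hold: the saddle point is early. The path runs in one stage. Along the path C2-C1 changes before O6-C3.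

Does charge pass between the partners on the way to the saddle point? Partner B has given up 0.33 e of charge at the transition state, and partner A has taken up 0.33 e of charge at the transition state. Which pair of frontier orbitals stands closer? The gap from the HOMO of partner A to the LUMO of partner B at B3LYP-D3(BJ)/def2-SVP, 8.1 eV, is larger than the gap from the HOMO of partner B to the LUMO of partner A at B3LYP-D3(BJ)/def2-SVP, 5.1 eV.

What does the distortion cost, and what does the contact between the partners return? What follows is free energy (low modes after Grimme, 1 atm) at ωB97M-V/def2-TZVP on geometries from B3LYP-D3(BJ)/def2-SVP in the gas phase wherever nothing else is named, with each barrier counted from the complex of the two partners. The electronic distortion energy of partner B at B3LYP-D3(BJ)/def2-SVP in the gas phase, 10.5 kcal/mol, is smaller than that of partner A, 31.5 kcal/mol. The contact between them comes to an electronic interaction energy of -24.3 kcal/mol between the two distorted partners at the transition state at B3LYP-D3(BJ)/def2-SVP in the gas phase.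

How does the step end in energy? The step closes with a -44.4 kcal/mol reaction energy in free energy (low modes after Grimme, 1 atm) between the minima at the two ends of the path at ωB97M-V/def2-TZVP//B3LYP-D3(BJ)/def2-SVP in the gas phase.

Last comes the climb itself. On the geometries optimised at B3LYP-D3(BJ)/def2-SVP, the saddle point's and those of the minima on both sides, the barrier in free energy (low modes after Grimme, 1 atm) above the complex of the two partners in the gas phase comes to 23.5 kcal/mol at B3LYP-D3(BJ)/def2-SVP, 21.0 kcal/mol at B3LYP/6-31G(d), 29.3 kcal/mol at M06-2X/def2-TZVP, 29.9 kcal/mol at ωB97X-D/def2-TZVP and 28.6 kcal/mol at ωB97M-V/def2-TZVP. The blind forecast of 27.0 kcal/mol for the barrier in free energy (low modes after Grimme, 1 atm) above the complex of the two partners at ωB97M-V/def2-TZVP//B3LYP-D3(BJ)/def2-SVP in the gas phase lies 1.6 kcal/mol under the calculated value and counts as a hit.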